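The forecaster's first look would land on the azo bridge. I write the step down as drawn: `C[C@]1(C2CC2)C[C@H:9]2[CH:2]=[N:7][C@@H:4]1[N:6]=[N:5]2>>C[C@]1(C2CC2)C[CH:9]=[CH:2][N:7]=[CH:4]1.[N:5]#[N:6]`. As drawn, from left to right, this step is a retro-Diels-Alder loss of dinitrogen from the bicyclic adduct of an azine and an alkene.

I read the left side atom by atom. The ring atoms are the quaternary carbon, the methylene carbon, C9, C2, N7 and C4. The quaternary carbon carries a methyl group and a cyclopropyl group. C2 and N7 share a double bond. N5 and N6 share a double bond too, and they span the ring from C9 to C4. That is the bridge. Now the right side. The same six ring atoms stay, and N5 and N6 stand apart as a free molecule. I list the changes. C9-N5 breaks. N6-C4 breaks. N5-N6 rises to a triple bond. C9-C2 rises to a double bond. C4-N7 rises to a double bond. N7-C2 drops to a single bond. That is every bond on my list. The methyl and cyclopropyl groups carry none of these changes.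

Now I follow the forecaster's reasoning. The forecaster reasoned that N5-N6 would have to stay intact while both carbon-nitrogen bonds stretched. The forecaster argued that this stretching would be the price of the step, even with so much energy to be released. The forecaster thought that conjugation in the forming ring should ease the price somewhat. The forecaster mistakenly reasoned that the lone pair on N7 should feed into C4 as N6-C4 stretched, but that lone pair lies in the plane of the imine, and it is the N7-C2 π bond that lines up with the breaking bond. The forecaster expected N6-C4 to be the shorter bond at the saddle point. The forecaster concluded with a figure for the barrier and one for each stretched bond. The forecaster pictured a central transition state with the nitrogen molecule still clearly attached.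

Now the calculation, and I take the lengths one at a time. The two breaking bonds start from C9-N5 at 1.51 Å at the reactant end of the path and N6-C4 at 1.51 Å. Next is the saddle point, bond by bond. The optimised structure has C9-N5 at 1.85 Å at the transition state. The forecast of 2.15 Å for C9-N5 was 0.30 Å too long. The same structure has N6-C4 at 1.79 Å. The forecast of 2.05 Å for N6-C4 was 0.26 Å too long.

Lengths are one measure. I turn to a second. Charges are IAO charges and bond orders are Wiberg bond orders in the IAO basis, at B3LYP-D3(BJ)/def2-SVP. The breaking pair stands at a C9-N5 bond order of 0.56 at the transition state and an N6-C4 bond order of 0.60. Across the ring and the bridge the structure has a C9-C2 bond order of 1.25, a C4-N7 bond order of 1.27 and an N5-N6 bond order of 2.33. The remaining bond on my list shows an N7-C2 bond order of 1.57. How far has each breaking bond come? C9-N5 has made 40% of its change in bond order. N6-C4 has made 36% of its change in bond order. On average the two breaking bonds stand at 38% of their change in bond order. C9-N5 and N6-C4 are about equally far along at the transition state. Along the path the bonds change in one stage. The blind forecast that the transition state would be central does not hold: the saddle point is early.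

That leaves the energy. What follows is electronic energy at ωB97M-V/def2-TZVP on geometries from B3LYP-D3(BJ)/def2-SVP in the gas phase wherever nothing else is named, with each barrier counted from the reactant at its lowest located minimum. The two ends of the step come next, and the calculation has a -34.0 kcal/mol reaction energy in electronic energy between the separate, relaxed molecules of the two sides at ωB97M-V/def2-TZVP//B3LYP-D3(BJ)/def2-SVP in the gas phase. The surrounding medium comes before the height itself. Going from the gas phase to the SMD (solvation model based on density) continuum model of acetonitrile at B3LYP-D3(BJ)/def2-SVP, in electronic energy, raises the barrier, counted from the reactant at its lowest located minimum, by 3.3 kcal/mol. Going from the gas phase to the SMD (solvation model based on density) continuum model of toluene at B3LYP-D3(BJ)/def2-SVP, in electronic energy, raises the barrier, counted from the reactant at its lowest located minimum, by 1.5 kcal/mol. Now the height. Keeping the structures of the saddle point and of the minima on both sides as B3LYP-D3(BJ)/def2-SVP gave them, the barrier in electronic energy above the reactant at its lowest located minimum in the gas phase is 7.6 kcal/mol at B3LYP-D3(BJ)/def2-SVP, 10.4 kcal/mol at M06-2X/6-311+G(d,p), 10.7 kcal/mol at M06-2X/6-31G(d), 12.7 kcal/mol at ωB97X-D/def2-SVP and 11.5 kcal/mol at ωB97M-V/def2-TZVP. The blind forecast of 31.0 kcal/mol for the barrier in electronic energy above the reactant at its lowest located minimum at ωB97M-V/def2-TZVP//B3LYP-D3(BJ)/def2-SVP in the gas phase was 19.5 kcal/mol too high.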